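`CC(C)[C:6]#[C:3][CH2:5][O:2][S@:9](=O)c1ccccc1`

An isopropyl group sits on C6, at one end of the alkyne C6-C3, and a phenyl group sits on S9, which also carries a double-bonded oxygen and the single-bonded oxygen O2. C5 is a methylene between C3 and O2, so a chain of five atoms runs from C6 through C3, C5 and O2 to S9. S9 is drawn as a stereocentre. The reaction as drawn is `CC(C)[C:6]#[C:3][CH2:5][O:2][S@:9](=O)c1ccccc1>>CC(C)[C:6](=[C:3]=[CH2:5])[S:9](=O)(c1ccccc1)=[O:2]`.

The step drawn here, read from left to right, is a [2,3] rearrangement of a propargyl sulfinate to an allenyl sulfone.

Which bonds does the drawing make and break? C6-S9 forms, joining the two ends of that chain, and C5-O2 breaks, parting the methylene from the oxygen. At the saddle point the reacting atoms C6, C3, C5, O2 and S9 form a ring of five atoms.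

What happens to the bonds along the chain? C3-C5 rises to a double bond, and O2-S9 rises to a double bond. C6-C3, drawn triple in the reactant, is drawn double in the product.

What is new in the product, `[CH2:5]=[C:3]=[C:6](C(C)C)[S:9](=O)(=[O:2])c1ccccc1`? It is an allene with C3 at its centre and a methylene end at C5. C6 now bears S9 beside its isopropyl group, and S9 bears two double-bonded oxygens, one of them O2.

On geometries from B3LYP-D3(BJ)/def2-SVP throughout: electronic energies in the gas phase, with barriers from the reactant at its lowest located minimum.

This step's barrier is 33.1 kcal/mol at M06-2X/def2-TZVP and 31.1 kcal/mol at ωB97M-V/def2-TZVP: it moves by -2.0 kcal/mol. Computed alike, 85 steps of its class show a median move of -2.7 kcal/mol; the middle eight tenths reach from -3.8 kcal/mol to -1.9 kcal/mol: this step lies inside that span. For a next step of this class computed alike: add the class's median to the barrier at M06-2X/def2-TZVP and allow for 1.1 kcal/mol: in eight of ten or more of these steps the sum lay that near the barrier at ωB97M-V/def2-TZVP. Left as it stands, this step's 33.1 kcal/mol at M06-2X/def2-TZVP lies 2.0 kcal/mol from its barrier at ωB97M-V/def2-TZVP; counting the median in, the sum is 30.4 kcal/mol, the distance 0.7 kcal/mol: within the allowance. This step belongs to the 85 steps counted.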